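The bonds to be made in `CC(C)(C)[CH:7]=[C:6]=O.FC=[C:4]=[O:8]>>CC(C)(C)[C@H:7]1[C:6](=O)[O:8]/[C:4]1=C/F` are C7-C4 and C6-O8. As drawn, from left to right, this step is a [2+2] cycloaddition of two ketenes to a 4-alkylidene beta-lactone (the diketene type). The molecule that brings C7 and C6 is tert-butylketene: C7 carries a hydrogen and the tert-butyl group and is double-bonded to C6, which is double-bonded in turn to an oxygen of its own. The other molecule is fluoroketene, in which C4 is double-bonded to O8 on one side and, on the other, to a carbon bearing fluorine and hydrogen. The product side holds a single molecule with a four-membered ring. Its ring atoms run C7, C6, O8, C4 and back to C7. The new bond C7-C4 joins the carbon skeletons of the two ketenes, and the new bond C6-O8 makes C6 the carbonyl carbon of a lactone. C7-C6 drops to a single bond, and C4-O8 drops to a single bond; each of these atom pairs remains bonded. C7 is now a stereocentre, drawn with one configuration, and the double bond from C4 out of the ring is drawn with one defined geometry. Electronic energies in the gas phase are used throughout; both levels are run on one set of geometries, from B3LYP-D3(BJ)/def2-SVP; a reaction energy is the difference between the separate, relaxed molecules of the two sides. At B3LYP-D3(BJ)/def2-SVP this step's reaction energy is -44.2 kcal/mol; at B3LYP-D3(BJ)/def2-TZVP it is -36.1 kcal/mol; that is a shift of +8.1 kcal/mol. Among the 134 steps counted for this class, the median shift is +6.4 kcal/mol, with eight of ten between +5.9 kcal/mol and +7.2 kcal/mol; this step is not among those counted; it lies over that span. Given a further step of the class, add 6.4 kcal/mol to the value at B3LYP-D3(BJ)/def2-SVP, and the result estimates its reaction energy at B3LYP-D3(BJ)/def2-TZVP, give or take 0.8 kcal/mol, as far as that span reaches from the median; the margin tells how well the one level can stand in for the other in this class, not how accurate either is. Worked on this step, -44.2 kcal/mol plus 6.4 kcal/mol makes -37.8 kcal/mol; the value computed at B3LYP-D3(BJ)/def2-TZVP is -36.1 kcal/mol; the difference, 1.7 kcal/mol, is outside the margin. On the same geometries the more reliable ωB97M-V/def2-TZVP gives this step a reaction energy of -43.2 kcal/mol.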